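`O=[N+]([O-])c1ccc([C:4]#[N+:2][O-:3])cc1.Cl[CH:8]=[CH2:7]`

The one position that varies here is the group on C4, and four groups are tried there: 4-nitrophenyl, 4-fluorophenyl, 2-methoxyphenyl and isopropyl. The partner stays the same in all four members, `C=CCl`. What does the reaction look like as drawn? For the 4-nitrophenyl member it is `O=[N+]([O-])c1ccc([C:4]#[N+:2][O-:3])cc1.Cl[CH:8]=[CH2:7]>>O=[N+]([O-])c1ccc([C:4]2=[N:2][O:3][CH2:7][C@@H:8]2Cl)cc1`.

What do the members have in common? In each, C4 starts a chain of three atoms, C4, N2 and O3, with a triple bond from C4 to N2, a positive charge on N2 and a negative charge on O3. The two ends of that chain meet the two carbons of the partner's double bond. C4-C8 forms and O3-C7 forms: these are the two new bonds. C8-C7 drops to a single bond. C4-N2 is drawn triple in the starting molecule and double in the product. At the transition state the reacting atoms form a ring of five atoms: C4, N2, O3, C7 and C8. The chlorine stays on C8, the carbon now bonded to C4, and the methylene end C7 is now bonded to O3.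

Where do the members differ, and how close is that place to the reacting atoms? The varied group is bonded directly to C4, one bond from a reacting atom. Three of the starting molecules carry a benzene ring there: `O=[N+]([O-])c1ccc([C:4]#[N+:2][O-:3])cc1`, `[O-:3][N+:2]#[C:4]c1ccc(F)cc1` and `COc1ccccc1[C:4]#[N+:2][O-:3]`. The fourth, `CC(C)[C:4]#[N+:2][O-:3]`, carries a saturated carbon with two methyl groups on it, and no ring. Among the three rings, the nitro group and the fluorine atom stand opposite the ring carbon bonded to C4, while the methoxy group stands on the ring carbon right next to it. As drawn, then, the members fall into two rings substituted at the opposite position, one ring substituted at the neighbouring position, and one group without a ring.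

How high is the barrier in each member? Unless something else is named, barriers are counted from the separated molecules and given in electronic energy, in the gas phase, at ωB97M-V/def2-TZVP//B3LYP-D3(BJ)/def2-SVP. For the two rings substituted at the opposite position, the barrier in electronic energy above the separated molecules at ωB97M-V/def2-TZVP//B3LYP-D3(BJ)/def2-SVP in the gas phase for the 4-nitrophenyl member, 15.0 kcal/mol, and that for the 4-fluorophenyl member, 15.5 kcal/mol, are about the same. For the remaining two, the barrier in electronic energy above the separated molecules at ωB97M-V/def2-TZVP//B3LYP-D3(BJ)/def2-SVP in the gas phase for the 2-methoxyphenyl member, 14.8 kcal/mol, and that for the isopropyl member, 14.4 kcal/mol, are about the same. The calculation finds a range of 1.1 kcal/mol between the lowest and the highest value of the barrier in electronic energy above the separated molecules at ωB97M-V/def2-TZVP//B3LYP-D3(BJ)/def2-SVP in the gas phase in the series.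

Which other quantity changes from member to member? Start with the energy of the whole reaction, from the two starting molecules to the finished ring. For the ring closure the calculation gives a reaction energy of -49.7 kcal/mol in electronic energy between the separate, relaxed molecules of the two sides at ωB97M-V/def2-TZVP//B3LYP-D3(BJ)/def2-SVP in the gas phase for the 4-nitrophenyl member. Beside that stands a reaction energy of -48.8 kcal/mol in electronic energy between the separate, relaxed molecules of the two sides at ωB97M-V/def2-TZVP//B3LYP-D3(BJ)/def2-SVP in the gas phase for the 4-fluorophenyl member. Then comes a reaction energy of -47.2 kcal/mol in electronic energy between the separate, relaxed molecules of the two sides at ωB97M-V/def2-TZVP//B3LYP-D3(BJ)/def2-SVP in the gas phase for the 2-methoxyphenyl member. The remaining case shows a reaction energy of -48.1 kcal/mol in electronic energy between the separate, relaxed molecules of the two sides at ωB97M-V/def2-TZVP//B3LYP-D3(BJ)/def2-SVP in the gas phase for the isopropyl member.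

The next quantities lie in the bonds and atoms themselves. Charges are IAO charges and bond orders are Wiberg bond orders in the IAO basis, at B3LYP-D3(BJ)/def2-SVP. How far have the two new bonds come at the saddle point? The transition state is early in all four members. Read member by member, C4-C8 stands at 31% of its change in bond order at the transition state of the 4-nitrophenyl member, and O3-C7 stands at 26% of its change in bond order. Then, C4-C8 stands at 32% of its change in bond order at the transition state of the 4-fluorophenyl member, and O3-C7 stands at 27% of its change in bond order. In the same way, C4-C8 stands at 32% of its change in bond order at the transition state of the 2-methoxyphenyl member, and O3-C7 stands at 28% of its change in bond order. Lastly, C4-C8 stands at 32% of its change in bond order at the transition state of the isopropyl member, and O3-C7 stands at 27% of its change in bond order.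

How long is the gap between the oxygen end of the chain and C7 at that point? The optimised structures have O3-C7 measuring 2.26 Å at the transition state of the 4-nitrophenyl member and O3-C7 measuring 2.24 Å at the transition state of the 4-fluorophenyl member. Beside these stand O3-C7 measuring 2.24 Å at the transition state of the 2-methoxyphenyl member and O3-C7 measuring 2.26 Å at the transition state of the isopropyl member.

One atom remains to ask about, the oxygen that starts out with the formal negative charge. What charge does O3 hold at the transition state in each member? The two rings substituted at the opposite position carry -0.28 e on O3 at the transition state of the 4-nitrophenyl member and -0.29 e on O3 at the transition state of the 4-fluorophenyl member. The other two carry -0.31 e on O3 at the transition state of the 2-methoxyphenyl member and -0.32 e on O3 at the transition state of the isopropyl member.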